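In the ketene `CC(=O)OC[C:1](=[C:3]=[O:6])[C:4](C)=[O:8]`, C1 carries an acetoxymethyl group and an acetyl group, whose carbonyl is C4 and O8, and C1 is double-bonded to C3, which is double-bonded to O6. The alkyne is propyne, `C[C:7]#[CH:2]`, with a methyl group on C7 and a hydrogen on C2, its terminal carbon. The product side holds one molecule, `CC(=O)OC[c:1]1[c:3](=[O:6])[c:7](C)[cH:2][o:8][c:4]1C`.

The step drawn here, read from left to right, is a [4+2] cycloaddition of an alpha-oxoketene with an alkyne to a 4H-pyran-4-one.

Which bonds are new on the product side? O8-C2 forms, joining the acetyl oxygen to the terminal alkyne carbon. C3-C7 forms, joining the central ketene carbon to the alkyne carbon that bears the methyl group.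

Which bonds are gone? No link between two atoms breaks as drawn, and every atom of both reactants stands in the product. C1-C3 drops to a single bond, O8-C4 drops to a single bond, and C4-C1 rises to a double bond. C2-C7, triple in the alkyne, is double in the product.

What does the new ring hold? It has six members, five carbons and one oxygen. O8 stands between C2 and C4, and C3, with O6 outside the ring, stands between C1 and C7.

The comparison is of electronic energies in the gas phase; each reaction energy is taken between the separate, relaxed molecules of the two sides; the two levels differ in how the energy is computed, not in the structures: the geometries are those of B3LYP-D3(BJ)/def2-SVP.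

This step's reaction energy is -56.3 kcal/mol at B3LYP/def2-SVP and -62.6 kcal/mol at B3LYP-D3(BJ)/def2-SVP; the shift is -6.3 kcal/mol.

Over 277 counted steps of this class, the median shift is -6.0 kcal/mol and eight of ten fall between -7.2 kcal/mol and -4.8 kcal/mol; among those counted, this step lies inside that span.

With a further step of this class in hand, the reaction energy at B3LYP-D3(BJ)/def2-SVP is estimated as the one at B3LYP/def2-SVP less 6.0 kcal/mol; 1.2 kcal/mol is the margin, as far as that span reaches from the median; what the margin covers is the shift's spread among the counted steps, not the error of either level.

This step by the rule: -56.3 kcal/mol less 6.0 kcal/mol comes to -62.3 kcal/mol; the value computed at B3LYP-D3(BJ)/def2-SVP is -62.6 kcal/mol; the two values lie 0.3 kcal/mol apart, inside the margin.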